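`C[N-:1][N+:7]#[C:6]C(F)(F)F.C[C@@H](C(F)(F)F)[CH:4]=[O:2]`

The ring of atoms in which the bonds change has five members, N1, N7, C6, O2 and C4, drawn in `C[N-:1][N+:7]#[C:6]C(F)(F)F.C[C@@H](C(F)(F)F)[CH:4]=[O:2]>>C[C@@H](C(F)(F)F)[C@@H:4]1[N:1](C)[N:7]=[C:6](C(F)(F)F)[O:2]1`. The step drawn here, read from left to right, is a 1,3-dipolar cycloaddition of a nitrile imine to a carbonyl group. The left side holds two molecules. The nitrile imine `C[N-:1][N+:7]#[C:6]C(F)(F)F` offers the chain of atoms N1, N7 and C6: N1 carries the formal negative charge, N7 carries the formal positive charge, and a triple bond joins N7 to C6. A methyl group sits on N1 and a trifluoromethyl group on C6. The aldehyde `C[C@H]([CH:4]=[O:2])C(F)(F)F` offers its carbonyl group, the double bond O2-C4. On C4 sit one hydrogen and a stereocentre carbon bearing a methyl group and a trifluoromethyl group. The right side holds one neutral molecule, `C[C@H]([C@H:4]1[O:2][C:6](C(F)(F)F)=[N:7][N:1]1C)C(F)(F)F`, whose five-membered ring contains one oxygen, two nitrogen and two carbon atoms. Two bonds are new: C6-O2 joins the nitrile imine's carbon to the carbonyl oxygen, and N1-C4 joins the methyl-bearing nitrogen to the carbonyl carbon. No pair of atoms comes apart altogether: O2-C4 drops to a single bond, and C6-N7 drops to a double bond. The formal charges of N1 and N7 are absent from the product side. C4 is a stereocentre there, drawn with one configuration. A reaction energy here is the product side's energy less the reactant side's, taken between the separate, relaxed molecules of the two sides; everything here is at B3LYP-D3(BJ)/def2-SVP in the gas phase, the geometries and harmonic frequencies too; the class is one in which two molecules become one. A correction of +4.7 kcal/mol leads from this step's reaction energy of -53.9 kcal/mol in electronic energy to -49.2 kcal/mol with zero-point energy. Every vibration keeps some energy even at absolute zero, its zero-point energy; where two molecules join, part of their translation and rotation turns into new vibrations, which add to the product side's zero-point energy. Over 22,029 computed steps of every class in which two molecules become one (up to 28 non-hydrogen atoms), +4.5 kcal/mol is the median correction, and from +3.4 kcal/mol to +5.6 kcal/mol lie four in five; a step of an unknown class can go by this: add 4.5 kcal/mol to its electronic reaction energy, give or take 1.1 kcal/mol. That count is mostly of cycloadditions, though, and a whole class of any kind can lie outside its margin. In this class by itself 67 steps are counted: a median correction of +5.2 kcal/mol, with four in five from +4.2 kcal/mol to +6.3 kcal/mol; the step told here stands inside that range. To estimate the reaction energy with zero-point energy of a further step of this class, add 5.2 kcal/mol to its electronic reaction energy and allow 1.1 kcal/mol, as far as that range reaches from the median; such a margin covers the correction alone and says nothing of how accurate either reaction energy is. Here the rule by the count of molecules yields -49.4 kcal/mol and the calculation -49.2 kcal/mol: a gap of 0.2 kcal/mol, inside that rule's margin of 1.1 kcal/mol. With the class's median instead, -53.9 kcal/mol plus 5.2 kcal/mol makes -48.7 kcal/mol, 0.5 kcal/mol away from the computed -49.2 kcal/mol, inside the class's margin of 1.1 kcal/mol; of the two the rule by the count of molecules lands nearer.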